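Look with me at what sits on the reacting atoms in this reaction: `Clc1cccc(/[N:7]=[CH:1]/[O:5][c:9]2ccccc2)c1>>Clc1cccc([N:7]([CH:1]=[O:5])[c:9]2ccccc2)c1`. As drawn, from left to right, this step is a Chapman rearrangement. Start with the left-hand molecule, `Clc1cccc(/[N:7]=[CH:1]/[O:5][c:9]2ccccc2)c1`. What does C1 carry? You find one hydrogen, a double bond to N7 and a single bond to O5, and those are all of its neighbours. What does N7 carry? Beside C1 it bears one group, a benzene ring with a chlorine atom on it. Count round that ring and you see the chlorine stands meta to N7, with one ring carbon between the carbon bearing N7 and the carbon bearing chlorine. O5 links C1 to C9, and C9 is one carbon of an unsubstituted phenyl ring. So you have a chain that runs from ring to ring through N7, C1, O5 and C9. The bond from N7 to the chlorine-bearing ring stands on both sides of the arrow.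

Now, which bonds change? Read the two sides against each other. C9-N7 forms, a new bond between the phenyl carbon and the nitrogen. C9-O5 breaks. C1-N7 drops to a single bond, and O5-C1 rises to a double bond. Does the hydrogen on C1 change its partner? No, it is drawn on C1 on both sides. The product, `[O:5]=[CH:1][N:7]([c:9]1ccccc1)c1cccc(Cl)c1`, is an amide and an isomer of the reactant: N7 now bears both rings and C1, O5 bears nothing beyond C1, and C1, with its hydrogen and its double bond to O5, is a formyl group on the nitrogen. Counted from the reactant at its lowest located minimum; in this class one molecule passes through the saddle point; all at B3LYP-D3(BJ)/def2-SVP in the gas phase, the geometries and harmonic frequencies too. Added here is the change in zero-point energy, the energy that a molecule's vibrations keep even at absolute zero. The barrier goes from 44.9 kcal/mol in electronic energy to 43.1 kcal/mol with zero-point energy: by -1.8 kcal/mol. 127 reactions of the class are counted: their median correction is -1.7 kcal/mol, and four of five run from -1.9 kcal/mol to -1.4 kcal/mol. Among these reactions a correction of -1.7 kcal/mol brought the electronic barrier to the one with zero-point energy, within a margin of 0.3 kcal/mol, in at least four cases in five. 44.9 kcal/mol less 1.7 kcal/mol leaves 43.2 kcal/mol; computed: 43.1 kcal/mol; the gap, 0.1 kcal/mol, lies inside the margin.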